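`O=C(O[C@@H]1[C:5](C(=O)OC12CCCCC2)=[CH2:6])C.F[C:4](F)F`

The bonds at stake, C6-C4 and C6-C5, are read from `O=C(O[C@@H]1[C:5](C(=O)OC12CCCCC2)=[CH2:6])C.F[C:4](F)F>>O=C1[C:5]([C@H](C2(O1)CCCCC2)OC(C)=O)[CH2:6][C:4](F)(F)F`. C6-C4 forms, joining the methylene carbon of the substrate to the carbon of the trifluoromethyl radical, and C6-C5 becomes single; no bond is drawn as breaking. The change drawn is an addition of a carbon radical to the methylene end of an alkene that bears a carbonyl group. C5 bears the ring carbonyl group and the ring carbon that holds the acetate group, while C6 carries only two hydrogens besides C5. The ring in the substrate that holds the carbonyl group has five atoms, and one of them is also a member of a cyclohexane ring. As drawn, the product has its unpaired electron on C5, beside the carbonyl group.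

How long is C6-C4 at the saddle point? How far has C6-C5 stretched there, measured against the two flanking structures? The calculation returns a C6-C4 distance of 2.46 Å at the saddle point, beside C6-C5 of length 1.34 Å at the saddle. The same bond shows C6-C5 at 1.32 Å at the path's start and C6-C5 measuring 1.48 Å at the path's end. The new bond itself comes out with C6-C4 measuring 1.51 Å at the product end.

How high, then, is the barrier, and where does the step lie in energy? For these questions, the zero is the complex of both partners, with gas-phase electronic energy. The structures and energies were produced by OrbMol v2 (a neural network potential). In the calculation the step meets a 1.4 kcal/mol barrier. The calculation then places the step at a -43.3 kcal/mol reaction energy, from the first minimum to the last. Just one starting conformer and arrangement of the partners was followed. The potential was fitted to ωB97M-V with def2-TZVPD.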